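I start from the drawing: `n1c(c2cc(sc2nc1-c1n[c:8](ccc1)[Cl:7])Cc1ccccc1)N.c1ccc[n-:9]1>>c1c[c:8](-[n:9]2cccc2)nc(c1)-c1nc(c2c(n1)sc(Cc1ccccc1)c2)N.[Cl-:7]`. In the substrate, C8 carries Cl7 and has the ring nitrogen of a six-membered ring beside it. The carbon on the other side of that nitrogen joins this ring to a fused ring system, which carries an amino group and a benzyl group. In the pyrrolide, N9 belongs to a five-membered ring and bears the formal negative charge. Between the two sides, C8-N9 forms and C8-Cl7 breaks, and Cl7 comes off as chloride.

As drawn, the step is an attack of an anionic nucleophile on a halogen-bearing aromatic carbon.

I want one figure for the height of this step. How high is it, what kind of energy stands behind that figure, and from which zero is it counted?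

To have terms to work with: counting starts at the separated molecules, in gas-phase electronic energy, where nothing else is named. OrbMol v2 (a neural network potential) produced the coordinates and energies.

On that footing this step shows a 3.3 kcal/mol barrier in electronic energy above the isolated molecules. Free energy is the kind I plan reactions with. In that kind the same saddle point carries a 16.7 kcal/mol barrier in free energy (298 K and 1 atm, low modes treated after Grimme) above the isolated molecules. Free energy instead of electronic energy raises the barrier counted from the isolated molecules by 13.4 kcal/mol. Low modes after Grimme means that each vibration's entropy is taken between that of an oscillator and that of a free rotor, closer to the rotor the softer the vibration. A single initial conformer stands behind the barrier.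

Now the zero of the count, because the two partners offer a second one. Move the zero there and the step shows a 17.4 kcal/mol barrier in electronic energy above the partners' complex. The electronic barrier is 14.1 kcal/mol higher from the complex of the two partners than from the isolated molecules. In free energy the step then shows a 17.7 kcal/mol barrier in free energy above the complex of the two partners.

Where does the step lead? It has a reaction energy of -41.1 kcal/mol in electronic energy between the two end minima, with the products together as one complex (a count from the complex of the reactants, not from the separated molecules). The potential approximates ωB97M-V/def2-TZVPD. To match DFT on steps of this kind, the energy of the saddle point was lowered by three tenths of a kcal/mol.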